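Which bonds change in this step? Here it is: `[Au+:3]<-1(<-[C:6](#[C:2]1c1cccc(c1[OH:5])[C@@H]1N(C(=O)c2c(cccc2)N1CCCC)[OH:1])C)<-[P:4](C(C)C)(C(C)C)C(C)C>>[Au:3](<-[P:4](C(C)C)(C(C)C)C(C)C)[c:2]1c2cccc(c2[oH+:5][c:6]1C)[C@H]1N(c2c(C(=O)N1[OH:1])cccc2)CCCC`. In the drawing C6-O5 forms, and Au3-C6 breaks. The step is the closure of a five-membered ring by a neighbouring heteroatom on a gold-bound alkyne. Read the left side of the drawing first, beginning with the metal. At the start Au3 holds triisopropylphosphine. Behind geometries and energies stands the neural network potential OrbMol v2. The same gold atom holds the alkyne C2-C6 side-on. C6 carries a methyl group, and C2 sits on a benzene ring. The neighbouring ring carbon bears the hydroxy group O5-H5, and the ring carbon after that bears a stereocentre with one hydrogen. That stereocentre belongs to a second ring, fused to another benzene ring, which holds a nitrogen with a butyl group and an amide nitrogen with the hydroxy group of O1. The system holds one positive charge overall, and the counterion was left out. On the right side, gold sits on C2 alone and keeps its phosphine, C6 keeps its methyl group, and O5 lies in a new ring fused to the first benzene ring, still holding H5 and now drawn with the positive charge.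

The drawing leaves the geometry open, and it helps to ask in order. How far has O5 come toward C6 at the saddle? C6-O5 moves from 1.88 Å in the transition structure to 1.48 Å in the product form. How does the gold shift its hold? Au3-C6 runs from 2.28 Å in the reactant form to 2.94 Å in the transition state and to 3.05 Å in the product form, and Au3-C2 moves from 2.25 Å in the reactant form to 2.09 Å at the saddle and to 2.07 Å in the product form. What happens to the old triple bond? C2-C6 moves from 1.23 Å through 1.29 Å at the transition state to 1.33 Å, and at the transition state the angle Au3-C2-C6 comes to 119°; it is 76° in the reactant form and 126° in the product form. Does the phosphine keep its place? Au3-P4 moves from 2.32 Å through 2.31 Å at the transition state to 2.32 Å, and the angle P4-Au3-C2 is 179° both at the saddle point and in the product form. And how far does H5, which the drawing keeps on O5 throughout, stand from O1? The distance H5···O1 moves from 1.8 Å in the reactant form to 1.6 Å at the transition state and to 1.4 Å in the product form.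

What does the climb cost? OrbMol v2 was fitted to ωB97M-V/def2-TZVPD; a small network trained at this level on similar steps corrected its electronic energies. Now for the energies. Barriers count from the starting minimum, as gas-phase electronic energy. The step has to cross a 12.4 kcal/mol barrier. The path began from one initial conformer. The step ends 8.1 kcal/mol above its start, and that end form faces an activation barrier of 4.3 kcal/mol for the way back. Just this step of the cycle was computed.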